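`C1CO[B:8]([CH2:1][CH:4]=[CH2:5])O1.CCC[CH:6]=[O:2]`

Which bonds change in the step below, what barrier does the calculation give for it, and what is to be allowed for on a next step of its class?

The boron atom B8 of `C1CO[B:8]([CH2:1][CH:4]=[CH2:5])O1` stands in a five-membered ring, bonded to two ring oxygens that a two-carbon bridge joins, and its remaining bond goes to C1, the methylene end of an allyl group. C4 bears one hydrogen and links C1 to the terminal methylene C5, and the double bond of the allyl group lies between C4 and C5. The second molecule, `CCC[CH:6]=[O:2]`, is butanal: its carbonyl carbon C6 bears the carbonyl oxygen O2, one hydrogen and a propyl chain. Both molecules are neutral as drawn. The whole step reads `C1CO[B:8]([CH2:1][CH:4]=[CH2:5])O1.CCC[CH:6]=[O:2]>>CCC[C@@H:6]([CH2:5][CH:4]=[CH2:1])[O:2][B:8]1OCCO1`. As drawn, from left to right, this step is an allylboration of an aldehyde.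

C5-C6 forms, between the terminal methylene and the carbonyl carbon, and B8-O2 forms, between boron and the carbonyl oxygen. C1-B8 breaks, which frees the allyl group from boron. Three further bonds change order: C4-C1 rises to a double bond, C5-C4 drops to a single bond, and O2-C6 drops to a single bond. In the product, C6 now bears O2, one hydrogen, the propyl chain and the new allyl group through C5, and it is drawn with one configuration. B8 now bears three oxygens and keeps its five-membered ring. The reacting atoms form a ring of six atoms at the saddle point, and the optimised structure has it as a chair.

Geometries from B3LYP-D3(BJ)/def2-SVP; on them electronic energies in the gas phase, barriers from the complex of the two partners. The two molecules first bind to a complex that lies 8.6 kcal/mol below them at B3LYP-D3(BJ)/def2-SVP; from the separated molecules the saddle point stands at 0.3 kcal/mol: the barriers here count from the complex, where the climb starts. One caution: in a basis of this size each partner borrows the other's basis functions once the two are close, which lowers the complex and the transition state by a few kcal/mol against the separated molecules (basis-set superposition). This step's barrier reads 8.9 kcal/mol at B3LYP-D3(BJ)/def2-SVP and 12.2 kcal/mol at B3LYP-D3(BJ)/def2-TZVP, a move by +3.3 kcal/mol. Among the 112 steps of its class computed alike the median move is +3.2 kcal/mol; between +2.5 kcal/mol and +3.6 kcal/mol lie eight of ten: this step lies inside that span. The barrier at B3LYP-D3(BJ)/def2-SVP with the class's median added came within 0.7 kcal/mol of the barrier at B3LYP-D3(BJ)/def2-TZVP in eight of ten or more of these steps: allow for as much on a next step of the class. For this step too the sum came within the allowance: 12.1 kcal/mol, 0.1 kcal/mol from its barrier at B3LYP-D3(BJ)/def2-TZVP; with nothing added the two barriers lie 3.3 kcal/mol apart; this step is one of the 112 steps counted.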